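The forecaster began from the drawing alone: `[CH2:6]=[N+:5]=[N-:9].C[C:8](C)=[CH:4]C1CCCC1>>C[C:8]1(C)[CH2:6][N:5]=[N:9][C@@H:4]1C1CCCC1`. The forecaster thought of one single transition state, in which both new bonds would be partly formed.

As drawn, from left to right, this step is a 1,3-dipolar cycloaddition of a diazo compound to an alkene.

What does the drawing itself show? Here partner A is `[CH2:6]=[N+:5]=[N-:9]`, which bears N5, C6 and N9, and partner B is `C[C:8](C)=[CH:4]C1CCCC1`, which bears C4 and C8. In partner A, C6 is a methylene end, N5 is the central nitrogen with a formal positive charge, and N9 is the terminal nitrogen with a formal negative charge. In partner B, C8 carries two methyl groups, while C4 carries one hydrogen and a cyclopentyl ring. Two bonds form, C6-C8 and N9-C4. C8-C4 drops to a single bond, and so does C6-N5. The product is a ring made of C8, C6, N5, N9 and C4, with the two nitrogens joined by a double bond and neither of them charged.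

How should the two ends meet? The forecaster judged the pairing of C6 with C8 to be a poor one. It reasoned that C8 would become a ring carbon with four carbon neighbours and would be hard to reach. N9 was thought to be the slimmer end, suited to reach C4 beside its cyclopentyl group. The forecaster expected the two forming distances to be close, with C6-C8 slightly shorter.

How high should the climb be? The forecaster expected a barrier raised by that poor match and by an alkene enriched through its alkyl groups alone. And the look of the transition state? The forecaster concluded that it would be neither early nor late.

Now the calculation, and with it the energies. Unless something else is named, barriers are counted from the complex of the two partners and given in free energy (low modes after Grimme, 1 M), in the gas phase, at ωB97M-V/def2-TZVP//B3LYP-D3(BJ)/def2-SVP.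

Which pair of frontier orbitals stands closest across the two partners? The gap from the HOMO of partner B to the LUMO of partner A at B3LYP-D3(BJ)/def2-SVP, 4.9 eV, is smaller than the gap from the HOMO of partner A to the LUMO of partner B at B3LYP-D3(BJ)/def2-SVP, 6.8 eV.

What does each partner pay to take on its saddle-point shape? The electronic distortion energy of partner A at B3LYP-D3(BJ)/def2-SVP in the gas phase, 20.2 kcal/mol, is larger than that of partner B, 10.5 kcal/mol. Against that payment stands an electronic interaction energy of -14.2 kcal/mol between the two distorted partners at the transition state at B3LYP-D3(BJ)/def2-SVP in the gas phase. The 20.2 kcal/mol of electronic energy to distort partner A, the 10.5 kcal/mol of electronic energy to distort partner B and the electronic interaction energy of -14.2 kcal/mol between them add up to the barrier of 16.5 kcal/mol in electronic energy above the separated molecules at B3LYP-D3(BJ)/def2-SVP in the gas phase.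

That leaves the figure for the climb as a whole. The calculation arrives at a 27.6 kcal/mol barrier in free energy (low modes after Grimme, 1 M) above the complex of the two partners at ωB97M-V/def2-TZVP//B3LYP-D3(BJ)/def2-SVP in the gas phase. The blind forecast of 26.0 kcal/mol for the barrier in free energy (low modes after Grimme, 1 M) above the complex of the two partners at ωB97M-V/def2-TZVP//B3LYP-D3(BJ)/def2-SVP in the gas phase was 1.6 kcal/mol too low, which counts as a hit.

What lies beyond the saddle point? The path has a single stage, and at its far end comes a reaction energy of -24.6 kcal/mol in free energy (low modes after Grimme, 1 M) between the minima at the two ends of the path at ωB97M-V/def2-TZVP//B3LYP-D3(BJ)/def2-SVP in the gas phase.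

The next question concerns the distances between the atoms that meet. The optimised saddle point has C6-C8 at 2.23 Å at the transition state. The forecast of 2.30 Å for C6-C8 was 0.07 Å too long, which counts as a hit.

The other new bond comes in with N9-C4 at 2.32 Å. The forecast of 2.42 Å for N9-C4 was 0.10 Å too long, which counts as a hit.

For comparison, the ring itself has C6-C8 at 1.54 Å at the product end of the path and N9-C4 at 1.49 Å.

What remains is the look of the transition state, and for that the bonds need a common measure. By bond order is meant the Wiberg bond order in the IAO basis, by charge the IAO charge, at B3LYP-D3(BJ)/def2-SVP.

How far have the bonds come at the saddle point? The two new bonds show a bond order of 0.35 for C6-C8 at the transition state and a bond order of 0.29 for N9-C4. The bonds of the starting framework show a bond order of 1.29 for C6-N5, a bond order of 1.53 for C8-C4 and a bond order of 2.27 for N5-N9. C6-C8 has covered 36% of the way to its product bond order, and N9-C4 has covered 30% of the way to its product bond order. On average the two forming bonds stand at 33% of their change in bond order, and the calculation gives a synchronicity of 0.92 at the transition state.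

The blind forecast that the transition state would be central does not hold: the saddle point is early.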